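The path starts at its reactant end, where every bond still stands as drawn on the left of this scheme: `CS[CH:7]=[C:8]=O.CCO[CH:3]=[CH2:5]>>CCO[C@@H:3]1[C:8](=O)[C@@H:7](SC)[CH2:5]1`. On that left side are two molecules, the ketene `CS[CH:7]=[C:8]=O` and the alkene `[CH2:5]=[CH:3]OCC`, which is ethyl vinyl ether. In the ketene, C7 and C8 are joined by a double bond, and C8 carries a second double bond, to oxygen. C8 bears no hydrogen. C7 bears one hydrogen and a methylthio group, attached through sulfur. In the alkene, C3 and C5 are joined by a double bond. C3 bears one hydrogen and an ethoxy group, attached through oxygen, and C5 is a methylene end with two hydrogens. The step drawn here, read from left to right, is a [2+2] cycloaddition of a ketene with an alkene to a cyclobutanone.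

Two bonds form in this step. The new bond C7-C5 joins the sulfur-bearing carbon of the ketene to the methylene end of the alkene. The new bond C8-C3 joins the carbonyl carbon of the ketene to the oxygen-bearing carbon of the alkene, so it links two carbons that each carry an oxygen. C7-C8 drops to a single bond, and C3-C5 drops to a single bond. The double bond from C8 to oxygen remains in the product as the ketone carbonyl. No atom leaves, and no hydrogen moves: C5 keeps its two hydrogens, and C3 and C7 keep one each. The ethyl part of the ethoxy group and the methyl part of the methylthio group take no part in the bond changes.

The product `CCO[C@H:3]1[CH2:5][C@H:7](SC)[C:8]1=O` is a four-membered carbocycle that holds a ketone. Read round its ring, C3 is bonded to C8 and C5, and C7 is bonded to C8 and C5. The carbonyl carbon C8 thus lies between C3 and C7 on one side of the ring, and the methylene C5 lies between them on the other. The ethoxy group on C3 and the methylthio group on C7 therefore stand on the two carbons attached to the carbonyl carbon. C3 and C7 each carry four different substituents in the product, which is drawn with a defined configuration at both.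

A bond's progress is the share made of its change in Wiberg bond order from end to end of the path; the energies, electronic, in the gas phase, at B3LYP-D3(BJ)/def2-SVP, count from the complex of the two partners. The step has a barrier of 22.0 kcal/mol and a reaction energy of -16.0 kcal/mol. The saddle point has C7-C5 at 2.61 Å (bond order 0.21) and C8-C3 at 1.76 Å (bond order 0.57). At the saddle point the two forming bonds have come 42% of their way on the mean; its class, 53 steps computed alike, has a median of 41%, with eight of ten from 26% to 49%: this step lies inside that span. Halved at the median of their reaction energies, -28.4 kcal/mol, these steps show a median of 30% at the saddle points of the more downhill half and of 47% in the other half: in this class the bonds have come less far at the saddle points of the more downhill steps; this step is of the less downhill half. Beside two other classes computed alike, from the most downhill on, each with its median reaction energy and the median of how far the bonds have come at its saddle points: 120 steps of the kind a 1,3-dipolar cycloaddition of an azomethine imine to an alkene: -37.5 kcal/mol, 31%; this step's own class, 53 steps: -28.4 kcal/mol, 41%; 71 steps of the kind a 1,3-dipolar cycloaddition of nitrous oxide to an alkene: +0.9 kcal/mol, 42%. In 0 of every 100 steps of this step's class the bond that stands in C7-C5's place is further along at the saddle point than the one in C8-C3's, in 100 the other way round; in 0 the two are level or no call can be made; in this step C8-C3 is the further along. Eight of ten or more of the steps of this step's class keep within 15 points of its median; allow for as much on a next step of the class; less far the more downhill that next step is. At the more reliable ωB97M-V/def2-TZVP the median reaction energy for the 1,3-dipolar cycloaddition of nitrous oxide to an alkene would be about -5 kcal/mol in place of +0.9 kcal/mol, so over half of the steps counted for it are downhill, not uphill.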